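`C[C:8](=[CH2:4])[CH2:3][B-:7](C)(C)[N+:2](C)=[CH2:6]`

Take C4-C6 and C3-B7 in this drawing: `C[C:8](=[CH2:4])[CH2:3][B-:7](C)(C)[N+:2](C)=[CH2:6]>>C[C:8]([CH2:4][CH2:6][N:2](C)[B:7](C)C)=[CH2:3]`. C4-C6 forms and C3-B7 breaks. As drawn, from left to right, this step is a transfer of the allyl group from boron to the imine carbon within the adduct of an allylborane with an imine, over a ring of six, giving an aminoborane.

What do you see around those two bonds? C4 is the methylene end of a double bond to C8, and C8 carries a methyl group. C3 links C8 to B7. B7 also carries two methyl groups and N2, while N2 carries one methyl group and a double bond to C6. You will also spot the formal charges, minus on B7 and plus on N2; the product has neither. Now walk round the ring of six atoms in the drawing: C4-C8 drops to a single bond, C8-C3 rises to a double bond, and N2-C6 drops to a single bond.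

That leaves you with some open questions. How long are the two main bonds at the saddle point, and how far has each come? For scale, the ends of the path have C3-B7 measuring 1.66 Å at the reactant end of the path and C4-C6 measuring 1.54 Å at the product end of the path. The saddle point, a boat, has C4-C6 at 2.21 Å and C3-B7 at 1.94 Å at the transition state.

To measure progress, you need the terms: the charges are IAO charges and the bond orders are of Wiberg's kind, in the IAO basis, at B3LYP-D3(BJ)/def2-SVP. C4-C6 has made 38% of its change in bond order at the transition state, and C3-B7 has made 36% of its change in bond order. And the link between B7 and N2, drawn single on both sides? The saddle point has B7-N2 with a bond order of 0.93.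

Where does this structure lie between reactant and product, and does anything stand between the two ends? The saddle point is early, and the path has a single stage.

Now for the energies. Keep this convention in mind: what follows is electronic energy at ωB97M-V/def2-TZVP on geometries from B3LYP-D3(BJ)/def2-SVP in the gas phase, with each barrier counted from the minimum at the reactant end of the path, wherever nothing else is named. How high is the climb? The calculation gives a 12.9 kcal/mol barrier above the minimum at the reactant end of the path, in electronic energy at ωB97M-V/def2-TZVP//B3LYP-D3(BJ)/def2-SVP in the gas phase. And where does the step end? In the calculation it closes with a -28.7 kcal/mol reaction energy between the minima at the two ends of the path, in electronic energy at ωB97M-V/def2-TZVP//B3LYP-D3(BJ)/def2-SVP in the gas phase.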